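In `O=[S:2]1(=O)[CH2:3][CH:6]=[CH:10][C:5](c2cccc(C(F)(F)F)c2)=[CH:9][CH2:1]1>>O=[S:2]=O.FC(F)(F)c1cccc(/[C:5](=[CH:10]/[CH:6]=[CH2:3])[CH:9]=[CH2:1])c1` two bonds have to be broken, C3-S2 and C1-S2, and the only bonds to be made are second bonds between carbons already joined. As drawn, from left to right, this step is a cheletropic loss of sulfur dioxide from a 2,7-dihydrothiepine 1,1-dioxide to a hexa-1,3,5-triene whose middle double bond is cis along the chain. The reactant is a seven-membered ring of one sulfur atom and six carbon atoms. S2 bears two oxo oxygens, and its two ring neighbours are the methylene carbons C3 and C1. From C3 the ring runs through C6 and C10, which are joined by a double bond, to C5; C5 carries a double bond to C9, and a single bond joins C9 to C1. C6, C10 and C9 each bear one hydrogen. C5 bears no hydrogen: its substituent is a phenyl ring with a trifluoromethyl group in the meta position. In the open triene, C3-C6 rises to a double bond, C10-C5 rises to a double bond and C9-C1 rises to a double bond, while C6-C10 drops to a single bond and C5-C9 drops to a single bond. C3 and C1 are the two methylene ends of the open chain, and the sulfur, now bonded to its two oxygens alone, stands as a separate molecule. Counted from the reactant at its lowest located minimum: electronic energies, gas phase, geometries from B3LYP-D3(BJ)/def2-SVP throughout. The barrier of this step: 20.2 kcal/mol at B3LYP-D3(BJ)/def2-SVP; 25.2 kcal/mol at B3LYP-D3(BJ)/def2-TZVP; the move, +5.0 kcal/mol. For that change the class's median is +4.9 kcal/mol over 109 steps computed alike; eight of ten lie between +4.3 kcal/mol and +5.3 kcal/mol; this step lies inside that span. For a next step of this class computed alike, add the class's median to its barrier at B3LYP-D3(BJ)/def2-SVP and allow 0.6 kcal/mol either way for the barrier at B3LYP-D3(BJ)/def2-TZVP: of the steps counted, eight of ten or more bear that out. This step's own barriers, 20.2 kcal/mol at B3LYP-D3(BJ)/def2-SVP and 25.2 kcal/mol at B3LYP-D3(BJ)/def2-TZVP, differ by 5.0 kcal/mol; once the median is added the distance is 0.1 kcal/mol (the sum: 25.1 kcal/mol): within the allowance. This step belongs to the 109 steps counted. B3LYP-D3(BJ)/def2-TZVP puts this step's barrier too low: on the same geometries ωB97M-V/def2-TZVP gives 37.4 kcal/mol.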